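The reaction `C1COC([C:9](/[CH:7]=[CH:1]/COC[CH:2]=[CH2:5])=[CH2:6])O1>>C1COC([C:9]2=[CH:7][C@H:1]3COC[C@@H:2]3[CH2:5][CH2:6]2)O1` has to make two new bonds, C1-C2 and C6-C5, and it breaks no bond outright. They are paid for by three double bonds of the reactant: C1-C7 drops to a single bond, C9-C6 drops to a single bond, and C2-C5 drops to a single bond. C7-C9 rises to a double bond. Three double bonds go in, one comes out, and two new single bonds make up the balance.

Reading the reactant along its chain, C6, C9, C7 and C1 make up a diene. C6 is a methylene end, C9 carries the dioxolane ring through that ring's acetal carbon, and C1 carries the tether. C2 and C5 are the alkene at the other end of the tether, with C5 as a second methylene end. The tether between C1 and C2 has three atoms: a methylene, the ether oxygen and a methylene. Diene and alkene thus belong to one molecule, and the step is an intramolecular Diels-Alder cycloaddition.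

The drawn product tells which ends meet: C1 is joined to C2, the two carbons that hold the tether, and C6 is joined to C5, the two methylene ends. The product carries a six-membered carbocycle fused to a five-membered ring that holds the ether oxygen. C1 and C2 are the fusion carbons, each a stereocentre as drawn, and C5 and C6 are now neighbouring methylene groups of the carbocycle. C9 keeps the dioxolane ring and stands in the double bond to C7, which keeps its one hydrogen. The saddle point that links the two ends of this path has the trans shape. What does the climb to it cost?

Energies are electronic, at B3LYP-D3(BJ)/def2-SVP; the barrier is counted from the minimum at the reactant end of the path; each number in a solvent rests on single points at the gas-phase geometries and is set against the gas phase; 0.5 kcal/mol or less counts as about the same. The calculation finds a barrier of 17.8 kcal/mol in the gas phase for this step. The conductor-like model raises the barrier by 0.4 kcal/mol in acetonitrile and raises it by 0.3 kcal/mol in toluene: both count as about the same as in the gas phase. SMD raises the barrier by 0.1 kcal/mol in acetonitrile and leaves it unchanged to the tenth of a kcal/mol in toluene: both count as about the same as in the gas phase. The conductor-like model and SMD lie within 0.5 kcal/mol of each other in the barrier, for each solvent. By charge is meant the IAO charge. The labelled atoms are the six carbons C1, C2, C5, C6, C7 and C9, the four of the diene and the two of the alkene, and at them C1-C2 forms, C6-C5 forms, C7-C9 rises to a double bond, C1-C7 drops to a single bond, C9-C6 drops to a single bond and C2-C5 drops to a single bond. The labelled atoms bear about as much charge, whatever its sign, at the transition state as at the reactant end of the path. Take 100 steps computed alike whose labelled atoms bear about as much charge, signs aside, at the transition state: acetonitrile in the conductor-like model lowers the barrier in 48 of them, leaves it about the same in 35 and raises it in 17; this step is among the 35 with about the same barrier; in SMD acetonitrile leaves this step's barrier about the same.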